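`O=[c:7]1[o:9][c:2](-c2ccc(OC(F)(F)F)s2)[n:3][s:1]1`

I start with the drawing. C2 carries a thiophene ring, and that ring bears a trifluoromethoxy group. C7 carries an exocyclic carbonyl oxygen. O9 links C7 to C2, and S1 links C7 to N3. That makes a five-membered ring of C7, O9, C2, N3 and S1. Here is the step as drawn: `O=[c:7]1[o:9][c:2](-c2ccc(OC(F)(F)F)s2)[n:3][s:1]1>>O=[C:7]=[O:9].FC(F)(F)Oc1ccc([C:2]#[N+:3][S-:1])s1`. As drawn, from left to right, this step is a loss of carbon dioxide from a 1,3,4-oxathiazol-2-one to a nitrile sulfide.

Two bonds break: C2-O9 and S1-C7. C7-O9 rises to a double bond, and C2-N3 rises to a triple bond. C7 leaves with both of its oxygens as carbon dioxide. C2, N3 and S1 stay linked, and the thiophene ring stays on C2.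

The forecaster reasoned that the new carbon dioxide would supply the driving force. The forecaster reasoned that the nitrile sulfide would stand against it as a high-energy charge-separated dipole. The forecaster thought that the thienyl ring on C2 would help delocalize the developing dipole and lower the barrier. It judged the remote trifluoromethoxy group to have a small effect. The forecaster expected carbon dioxide to pay for much of the dipole, and it expected a reaction energy on the downhill side.

How high is the barrier? Energies are given in electronic energy at ωB97M-V/def2-TZVP//B3LYP-D3(BJ)/def2-SVP in the gas phase, unless something else is named, and a barrier is counted from the reactant at its lowest located minimum. The calculation gives a 43.2 kcal/mol barrier in electronic energy above the reactant at its lowest located minimum at ωB97M-V/def2-TZVP//B3LYP-D3(BJ)/def2-SVP in the gas phase. The blind forecast of 33.0 kcal/mol for the barrier in electronic energy above the reactant at its lowest located minimum at ωB97M-V/def2-TZVP//B3LYP-D3(BJ)/def2-SVP in the gas phase was 10.2 kcal/mol too low. I fix that bare electronic value as my reference.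

Now I change the kind of energy. Zero-point energy is the vibrational energy that a molecule keeps even in its lowest vibrational state. With it included, I get a 41.2 kcal/mol barrier in electronic energy with zero-point energy above the reactant at its lowest located minimum at ωB97M-V/def2-TZVP//B3LYP-D3(BJ)/def2-SVP in the gas phase. Enthalpy comes next, as a 41.7 kcal/mol barrier in enthalpy above the reactant at its lowest located minimum at ωB97M-V/def2-TZVP//B3LYP-D3(BJ)/def2-SVP in the gas phase. Then I write down a 40.0 kcal/mol barrier in free energy (harmonic, 1 atm) above the reactant at its lowest located minimum at ωB97M-V/def2-TZVP//B3LYP-D3(BJ)/def2-SVP in the gas phase. Treating the low modes separately leaves a 40.4 kcal/mol barrier in free energy (low modes after Grimme, 1 atm) above the reactant at its lowest located minimum at ωB97M-V/def2-TZVP//B3LYP-D3(BJ)/def2-SVP in the gas phase. Changing the standard state leaves a 40.0 kcal/mol barrier in free energy (harmonic, 1 M) above the reactant at its lowest located minimum at ωB97M-V/def2-TZVP//B3LYP-D3(BJ)/def2-SVP in the gas phase and a 40.4 kcal/mol barrier in free energy (low modes after Grimme, 1 M) above the reactant at its lowest located minimum at ωB97M-V/def2-TZVP//B3LYP-D3(BJ)/def2-SVP in the gas phase.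

Now I keep the geometries and change the method. On the geometries optimised at B3LYP-D3(BJ)/def2-SVP, the saddle point's and those of the minima on both sides, the barrier in electronic energy above the reactant at its lowest located minimum in the gas phase comes to 34.8 kcal/mol at B3LYP-D3(BJ)/def2-SVP, 42.9 kcal/mol at M06-2X/6-31G(d), 42.2 kcal/mol at PBE0-D3(BJ)/def2-TZVP, 42.0 kcal/mol at ωB97X-D/def2-SVP and 43.2 kcal/mol at ωB97M-V/def2-TZVP. I compare each method with the one used for the geometries. One comparison comes first: in electronic energy in the gas phase, the change from B3LYP-D3(BJ)/def2-SVP to M06-2X/6-31G(d)//B3LYP-D3(BJ)/def2-SVP raises the barrier, counted from the reactant at its lowest located minimum, by 8.1 kcal/mol. Next, in electronic energy in the gas phase, the change from B3LYP-D3(BJ)/def2-SVP to PBE0-D3(BJ)/def2-TZVP//B3LYP-D3(BJ)/def2-SVP raises the barrier, counted from the reactant at its lowest located minimum, by 7.4 kcal/mol. And last, in electronic energy in the gas phase, the change from B3LYP-D3(BJ)/def2-SVP to ωB97X-D/def2-SVP//B3LYP-D3(BJ)/def2-SVP raises the barrier, counted from the reactant at its lowest located minimum, by 7.2 kcal/mol.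

Solvent comes last. Going from the gas phase to a conductor-like polarizable continuum model of acetonitrile at B3LYP-D3(BJ)/def2-SVP, in electronic energy, moves the barrier, counted from the reactant at its lowest located minimum, by 0.9 kcal/mol, which counts as about the same, and going from the gas phase to the SMD (solvation model based on density) continuum model of acetonitrile at B3LYP-D3(BJ)/def2-SVP, in electronic energy, moves the barrier, counted from the reactant at its lowest located minimum, by 0.8 kcal/mol, which counts as about the same. I switch to the second solvent. Going from the gas phase to a conductor-like polarizable continuum model of toluene at B3LYP-D3(BJ)/def2-SVP, in electronic energy, moves the barrier, counted from the reactant at its lowest located minimum, by 0.4 kcal/mol, which counts as about the same, and going from the gas phase to the SMD (solvation model based on density) continuum model of toluene at B3LYP-D3(BJ)/def2-SVP, in electronic energy, moves the barrier, counted from the reactant at its lowest located minimum, by 0.6 kcal/mol, which counts as about the same.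

Where does the step lead? The geometry's method has an 8.2 kcal/mol reaction energy in electronic energy between the minima at the two ends of the path at B3LYP-D3(BJ)/def2-SVP in the gas phase. My reference method has an 18.5 kcal/mol reaction energy in electronic energy between the minima at the two ends of the path at ωB97M-V/def2-TZVP//B3LYP-D3(BJ)/def2-SVP in the gas phase. Full separation brings a 22.8 kcal/mol reaction energy in electronic energy between the separate, relaxed molecules of the two sides at ωB97M-V/def2-TZVP//B3LYP-D3(BJ)/def2-SVP in the gas phase. The blind forecast of -5.0 kcal/mol for the reaction energy in electronic energy between the separate, relaxed molecules of the two sides at ωB97M-V/def2-TZVP//B3LYP-D3(BJ)/def2-SVP in the gas phase was 27.8 kcal/mol too low.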